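Student: Which groups sit at the reacting atoms of this step, and what do the two molecules make?

Tutor: Start with the step as drawn: `O=c1o[cH:9][cH:7][cH:4][cH:2]1.CS(=O)(=O)/[CH:5]=[CH:3]/C>>CS(=O)(=O)[C@H:5]1[C@H:9]2OC(=O)[C@H:2]([CH:4]=[CH:7]2)[C@@H:3]1C`.

The step drawn here, read from left to right, is a Diels-Alder reaction of a 2-pyrone with an alkene.

On the left, the six-membered pyrone ring holds five carbons and one oxygen. C2 and C9 are its reacting ends, and each carries one hydrogen. C2 stands next to the ring's carbonyl carbon, and C9 is bonded to the ring oxygen, which is bonded in turn to that same carbonyl carbon. C4 and C7 link C2 to C9 on the other side of the ring, each with one hydrogen. The partner is an open chain around a double bond between C3 and C5. C5 carries a methylsulfonyl group, bonded through sulfur, and C3 carries a methyl group; each of the two also bears one hydrogen. On the right stands a single bicyclic molecule. C2-C3 forms, joining the ring carbon beside the carbonyl to the methyl-bearing carbon. C9-C5 forms, joining the carbon on the ring oxygen to the sulfonyl-bearing carbon. C2-C4, C7-C9 and C3-C5 each drop to a single bond, and C4-C7 rises to a double bond. A six-membered ring of carbons closes through C2, C3, C5, C9, C7 and C4, and the carbonyl carbon and ring oxygen form a two-atom bridge between C2 and C9.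

One set of geometries, optimised at B3LYP-D3(BJ)/def2-SVP, serves both levels; electronic energies in the gas phase are used throughout; each reaction energy is taken between the separate, relaxed molecules of the two sides. This step's reaction energy is -29.9 kcal/mol at B3LYP-D3(BJ)/def2-SVP and -20.8 kcal/mol at B3LYP-D3(BJ)/def2-TZVP; the shift is +9.1 kcal/mol. Among the 317 steps counted for this class, the median shift is +7.0 kcal/mol, with eight of ten between +6.2 kcal/mol and +8.4 kcal/mol; among those counted, this step lies over that span. As to a further step of the class, the class's rule gives that step's reaction energy at B3LYP-D3(BJ)/def2-TZVP as the one at B3LYP-D3(BJ)/def2-SVP plus 7.0 kcal/mol, allowing 1.4 kcal/mol (how far that span reaches from its median); the margin is on the shift between the two levels alone, not on how accurate either level is. Worked on this step, -29.9 kcal/mol plus 7.0 kcal/mol makes -22.9 kcal/mol; at B3LYP-D3(BJ)/def2-TZVP the calculation gives -20.8 kcal/mol, 2.1 kcal/mol away, outside the margin. For steps of this kind the more reliable ωB97M-V/def2-TZVP puts the reaction energy about 12 kcal/mol lower than B3LYP-D3(BJ)/def2-TZVP does, which would make it about -33 kcal/mol for this step.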